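The bonds to be made and those to be given up stand in the labels of the reaction `O=c1o[cH:2][cH:7][cH:8][cH:5]1.C[C:1](C)=[CH:6]C=O>>C[C:1]1(C)[C@H:5]2C(=O)O[C@H:2]([CH:7]=[CH:8]2)[C@@H:6]1C=O`. As drawn, from left to right, this step is a Diels-Alder reaction of a 2-pyrone with an alkene. Two bonds form, C5-C1 and C2-C6, and each joins two carbons. C1-C6 drops to a single bond, as do C7-C2 and C5-C8, while C8-C7 rises to a double bond. On the left stands the pyrone `O=c1[cH:5][cH:8][cH:7][cH:2]o1`, a ring closed through an oxygen atom, with a lactone carbonyl group in the ring. C2 is bonded to the ring oxygen and C5 to the carbonyl carbon, and each bears one hydrogen. The alkene `C[C:1](C)=[CH:6]C=O` is an aldehyde: C1 bears two methyl groups, and C6 bears one hydrogen and the formyl group. C5-C1 links the carbon beside the carbonyl carbon to the carbon with the two methyl groups, and C2-C6 links the carbon beside the ring oxygen to the carbon with the formyl group. On the right stands `C[C:1]1(C)[C@@H:5]2[CH:8]=[CH:7][C@@H:2](OC2=O)[C@@H:6]1C=O`, a bicyclic lactone with C5 and C2 as its bridgeheads. Three bridges of two atoms each link them: the carbonyl carbon with the ring oxygen, C8 with C7, and C1 with C6. The product is drawn with a defined configuration at C5, C2 and C6. One set of geometries, optimised at B3LYP-D3(BJ)/def2-SVP, serves both levels; a reaction energy is the difference between the separate, relaxed molecules of the two sides; the energies are electronic, in the gas phase. For this step the calculation gives a reaction energy of -6.3 kcal/mol at B3LYP/def2-SVP and of -18.2 kcal/mol at B3LYP-D3(BJ)/def2-SVP: a shift of -11.9 kcal/mol. Among the 317 steps counted for this class, shifts run from -12.2 kcal/mol to -8.8 kcal/mol in eight cases of ten, with a median of -10.4 kcal/mol; among those counted, this step lies inside that span. As to a further step of the class, the estimate of the reaction energy at B3LYP-D3(BJ)/def2-SVP is the value at B3LYP/def2-SVP less 10.4 kcal/mol, give or take 1.8 kcal/mol, that span's farthest reach from its median; such a margin covers the move from one level to the other and says nothing of the error left at the second. Applied to this step, the rule turns -6.3 kcal/mol into -16.7 kcal/mol (less 10.4 kcal/mol); the calculation at B3LYP-D3(BJ)/def2-SVP has -18.2 kcal/mol; the two values lie 1.5 kcal/mol apart, inside the margin. B3LYP-D3(BJ)/def2-SVP puts this step's reaction energy too high: on the same geometries ωB97M-V/def2-TZVP gives -25.9 kcal/mol.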